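`CC(=O)O/C(C)=[C:9]1/[CH2:1][C:2](=O)[O:3]1`

Take the two bonds that have to break, C1-C2 and O3-C9, and hold them against the reaction as drawn: `CC(=O)O/C(C)=[C:9]1/[CH2:1][C:2](=O)[O:3]1>>CC(=O)OC(C)=[C:9]=[CH2:1].O=[C:2]=[O:3]`. The step drawn here, read from left to right, is a loss of carbon dioxide from a 4-alkylidene beta-lactone to an allene.

What do you have on the left? The reactant, `CC(=O)O/C(C)=[C:9]1/[CH2:1][C:2](=O)[O:3]1`, holds a four-membered ring with one oxygen in it. Walk round that ring and you meet C9, C1, C2 and O3, and O3 is bonded back to C9. What sits on these atoms? C1 is a methylene carbon: it bears two hydrogens and has C9 and C2 as its neighbours in the ring. C2 is a carbonyl carbon: it bears one oxygen by a double bond outside the ring, and O3 inside it. C9 bears no hydrogen. It carries a double bond to a carbon outside the ring, and that carbon bears a methyl group and an acetoxy group, bonded through its oxygen.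

And on the right? Two molecules stand there, the allene `[CH2:1]=[C:9]=C(C)OC(C)=O` and carbon dioxide `O=[C:2]=[O:3]`. Where do the ring atoms go? C1 and C9 stay in the allene, while C2 and O3 go off as carbon dioxide, along with the carbonyl oxygen on C2. Breaking C1-C2 and O3-C9 parts the ring into exactly these two fragments.

Now look at the bonds that stay. C1 remains bonded to C9, and C1-C9 rises to a double bond, so C9 ends up with a double bond on each side: one to C1, one to the carbon bearing the methyl and acetoxy groups. C2 remains bonded to O3, and C2-O3 rises to a double bond, so C2 ends up with two double bonds to oxygen. Does a bond form between atoms that were apart in the reactant? None does, as drawn. The methyl group and the acetoxy group stay on their carbon, which becomes the end of the allene opposite C1.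

A bond's progress is the share made of its change in Wiberg bond order from end to end of the path; the energies, electronic, in the gas phase, at B3LYP-D3(BJ)/def2-SVP, count from the minimum at the reactant end of the path. The barrier comes to 48.5 kcal/mol, the reaction energy to -4.7 kcal/mol. The saddle point in numbers: C1-C2 1.83 Å (bond order 0.51) and O3-C9 2.09 Å (bond order 0.22). On the mean the two breaking bonds have come 62% of their way at the saddle point; the 60 steps of its class computed alike show a median of 61%, eight of ten between 60% and 63%: this step lies at the upper edge of that span, within a point of its end. These steps split at their median reaction energy, -3.3 kcal/mol: the more downhill half has its saddle points at a median of 62%, the other half at 61%: within a point of each other: in this class the two halves do not part; this step is of the more downhill half. Three classes computed alike, in the order of their median reaction energies, each with that median and with the median of how far the bonds have come at its saddle points: 63 steps of the kind a 1,3-dipolar cycloaddition of a nitrile imine to a nitrile: -79.2 kcal/mol, 17%; 205 steps of the kind a concerted [3,3] rearrangement of an O-allylic thiono compound to the S-allylic thiolo compound: -11.7 kcal/mol, 42%; this step's own class, 60 steps: -3.3 kcal/mol, 61%. Of every 100 steps of this step's class 0 have the bond in C1-C2's place further along at the saddle point, 97 the one in O3-C9's place, and in 3 the two are level or no call can be made; in this step O3-C9 is the further along. Eight of ten or more of the steps of this step's class keep within 2 points of its median; allow for as much on a next step of the class.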